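Exam question: follow the step `O=C(C(F)(F)F)[c:2]1nc[cH:8][n:4][n:7]1.C1COC(C[C:9]#[CH:1])O1>>O=C(C(F)(F)F)[c:2]1nc[cH:8][cH:1][c:9]1CC1OCCO1.[N:4]#[N:7]` along its path, from the structures to what forms.

In `O=C([c:2]1nc[cH:8][n:4][n:7]1)C(F)(F)F`, a six-membered ring with three nitrogens, C2 carries the ketone group with its trifluoromethyl group and is bonded to N7, while C8 carries a hydrogen and is bonded to N4. N4 and N7 are bonded to each other, and C2 and C8 stand opposite each other in the ring. In `[CH:1]#[C:9]CC1OCCO1`, C1 is the terminal alkyne carbon with its hydrogen, and C9 carries the methylene group that leads to the five-membered ring with two oxygens. Comparing the two sides of the drawing, two bonds form, C2-C9 and C8-C1, and two break, C2-N7 and N4-C8. N4 and N7 leave as `N#N`, and the remaining atoms close the pyridine ring of `O=C([c:2]1nc[cH:8][cH:1][c:9]1CC1OCCO1)C(F)(F)F`, where the ketone group stands on C2 and the methylene group on C9.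

As drawn, from left to right, this step is a Diels-Alder reaction of a triazine or pyridazine with an alkyne in which dinitrogen leaves in the same kinetic step. From the saddle point the path followed at this level leads down to the aromatic ring and dinitrogen and passes the bicyclic adduct's geometry without stopping at a minimum.

For the numbers that come, the level is B3LYP-D3(BJ)/def2-SVP in the gas phase, the energies are given in electronic energy and a barrier is counted from the complex of the two partners, unless something else is named. For the bonds, by bond order is meant the Wiberg bond order in the IAO basis.

Look at the pairs of atoms C2 with C9, C8 with C1, C2 with N7, and N4 with C8: 2% of the way along the stretch of the path in which the bonds change, the electronic energy at B3LYP-D3(BJ)/def2-SVP in the gas phase lies 16.7 kcal/mol above the complex of the two partners; C2-C9 measures 2.74 Å (bond order 0.06), C8-C1 measures 2.36 Å (0.12), C2-N7 measures 1.35 Å (1.36), N4-C8 measures 1.35 Å (1.40).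

How high is the barrier? The calculation finds a barrier that comes to 25.2 kcal/mol above the complex of the two partners, in electronic energy at B3LYP-D3(BJ)/def2-SVP in the gas phase. Beside it stands a barrier that comes to 30.1 kcal/mol above the complex of the two partners, in electronic energy at ωB97M-V/def2-TZVP//B3LYP-D3(BJ)/def2-SVP in the gas phase.

Where does the transition state lie? 18% of the stretch of the path in which the bonds change lies before the transition state.

How far have the four bonds changed at the transition state? The four forming and breaking bonds have made 20% of their change in bond order at the transition state, on average: by that measure (under 40% early, over 60% late) it is early; where it lies on the way, in per cent of the stretch, is another measure.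

Which of the two new bonds has come further there? C8-C1 is further along than C2-C9 at the transition state.

Do the four bonds change together or one after the other? Along the path C8-C1 changes before C2-C9, and along the path C2-N7 lags behind C2-C9. For the two ring bonds, along the path C2-N7 and N4-C8 change together. The path runs in two stages through a single transition state, with no minimum between them.

In numbers, for the new bonds, C8-C1 reaches half of its change at 27% of the stretch of the path in which the bonds change and C2-C9 reaches half of its change at 43% of that stretch. For the ring bonds, C2-N7 reaches half of its change at 66% of that stretch and N4-C8 reaches half of its change at 67% of that stretch.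

Look again at C2 with C9, C8 with C1, C2 with N7, and N4 with C8: 98% of the way along the stretch of the path in which the bonds change, the electronic energy at B3LYP-D3(BJ)/def2-SVP in the gas phase lies 66.4 kcal/mol below the complex of the two partners; C2-C9 measures 1.42 Å (bond order 1.27), C8-C1 measures 1.41 Å (1.37), C2-N7 measures 2.27 Å (0.10), N4-C8 measures 2.25 Å (0.10).

At 98% of that stretch the path is not yet at its end: the energy there lies 31.9 kcal/mol above the minimum at the product end of the path. For the whole step the calculation gives a reaction energy that comes to -98.3 kcal/mol between the minima at the two ends of the path, in electronic energy at B3LYP-D3(BJ)/def2-SVP in the gas phase.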